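In `C[C@@H:8]1[O:6][C:2](=O)[CH2:7][CH:3]=[C:9]1Oc1ccccc1>>C/[CH:8]=[C:9](/Oc1ccccc1)[CH:3]=[CH2:7].O=[C:2]=[O:6]` the bonds to account for are C7-C2 and C8-O6: both break, and no bond forms between atoms that are unbonded on the left. As drawn, from left to right, this step is a retro-hetero-Diels-Alder loss of carbon dioxide from a 3,6-dihydro-2-pyranone to a diene.

Left side: one molecule, `C[C@@H:8]1[O:6][C:2](=O)[CH2:7][CH:3]=[C:9]1Oc1ccccc1`, a six-membered cyclic ester with one carbon-carbon double bond in the ring. Right side: two molecules, the diene `[CH2:7]=[CH:3]/[C:9](=[CH:8]\C)Oc1ccccc1` and carbon dioxide `O=[C:2]=[O:6]`. Breaking C7-C2 and C8-O6 cuts the ring in two places. C2 and O6, with the carbonyl oxygen on C2, make up the carbon dioxide, and O6-C2 rises to a double bond. The other four ring atoms, C7, C3, C9 and C8, make up the chain of the diene. C7-C3 rises to a double bond, C9-C8 rises to a double bond, and C3-C9 drops to a single bond, linking the two new double bonds.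

Now the substituents. C8 bears the methyl group and is the one stereocentre of the reactant; in the diene that atom is doubly bonded and the stereocentre is gone. Across C9-C8 the diene is drawn with the methyl group trans to the phenoxy oxygen. C9 bears the phenoxy group, which puts that oxygen on an inner carbon of the diene chain. C7 is a ring methylene on the left and the terminal methylene of the diene on the right.

A reaction energy here is the product side's energy less the reactant side's, taken between the separate, relaxed molecules of the two sides; in this class one molecule becomes two; the geometries, the harmonic frequencies and the energies all come from one level, B3LYP-D3(BJ)/def2-SVP in the gas phase; free energies are for ideal gases at 298.15 K, each species at 1 atm. This step has an electronic reaction energy of 3.7 kcal/mol; in free energy it stands at -10.5 kcal/mol: a correction of -14.2 kcal/mol. One molecule ends as two, so vibration has turned into free motion: the entropy term alone comes to -11.7 kcal/mol; the rest of the correction, -2.5 kcal/mol, is zero-point energy and thermal enthalpy. For the 8,144 computed steps of whatever class in which one molecule becomes two, the largest with 24 non-hydrogen atoms, around a median of -15.1 kcal/mol, four in five of the corrections lie from -17.1 kcal/mol to -13.3 kcal/mol; for a similar step of a class not counted here: take 15.1 kcal/mol off its electronic reaction energy; margin 2.0 kcal/mol. That margin comes from the steps counted, most of which lose a small molecule, and does not hold for every class: many steps that split a molecule take off about 18 kcal/mol. Set apart as this class, 492 counted steps show a median correction of -14.5 kcal/mol, with -15.2 kcal/mol to -13.7 kcal/mol for four in five; this step lies inside that range. Knowing the class sharpens the estimate: take 14.5 kcal/mol off the electronic reaction energy of a further step to reach the one in free energy, margin 0.8 kcal/mol (how far that range reaches from its median); the two margins come from how far the corrections scatter; the error of the level itself is in neither. The coarser rule, worked on this step, gives -11.4 kcal/mol where the calculation has -10.5 kcal/mol: 0.9 kcal/mol apart, inside the coarser rule's margin of 2.0 kcal/mol. The class's rule on this step: 3.7 kcal/mol less 14.5 kcal/mol gives -10.8 kcal/mol, 0.3 kcal/mol from the computed -10.5 kcal/mol, inside the class's margin of 0.8 kcal/mol; of the two the class's rule lands nearer.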